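Which groups sit on the atoms that react? The reaction as drawn is `[CH3:9][OH:8].C1CC([N:5]=[CH2:4])C1>>[CH2:9]=[O:8].C1CC([NH:5][CH3:4])C1`.

As drawn, from left to right, this step is an uncatalysed transfer of two hydrogens from an alcohol to an imine.

What stands at the reacting atoms of the alcohol? It is methanol, `[CH3:9][OH:8]`. C9 is a methyl carbon with three hydrogens, H9 among them. O8 is bonded to C9 and bears H8. The molecule has no other group.

What stands at the reacting atoms of the imine? In `[CH2:4]=[N:5]C1CCC1`, C4 and N5 share a double bond. C4 is a methylene end with two hydrogens and no other group. N5 bears a cyclobutyl group, joined through one ring carbon, and carries no hydrogen.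

What does that group consist of? It is a ring of four carbons joined by single bonds. None of these ring bonds stands among the bonds that change.

Which bonds to hydrogen change? Two bonds break, both in the methanol: H9-C9 and O8-H8. Two bonds form, both at the imine: H9-C4 and H8-N5. So H9 leaves C9 for C4, and H8 leaves O8 for N5. The other two hydrogens on C9 stay on that carbon.

What happens between the heavier atoms? C9-O8 rises to a double bond, and C4-N5 drops to a single bond.

What is new on the right side? `[CH2:9]=[O:8]` is formaldehyde, its C9 bearing two hydrogens. `[CH3:4][NH:5]C1CCC1` is a secondary amine, with a methyl carbon at C4 and a hydrogen on N5.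

Both barriers are electronic energies in the gas phase, counted from the separated molecules, on geometries from B3LYP-D3(BJ)/def2-SVP. This step's barrier reads 17.7 kcal/mol at B3LYP-D3(BJ)/def2-SVP and 29.3 kcal/mol at ωB97M-V/def2-TZVP, a move by +11.6 kcal/mol. Of its class 92 steps are computed alike: for them that move has a median of +10.8 kcal/mol, and eight of ten lie between +10.2 kcal/mol and +11.9 kcal/mol: this step lies inside that span. The barrier at B3LYP-D3(BJ)/def2-SVP with the class's median added came within 1.1 kcal/mol of the barrier at ωB97M-V/def2-TZVP in eight of ten or more of these steps: allow for as much on a next step of the class. For this step too the sum came within the allowance: 28.5 kcal/mol, 0.8 kcal/mol from its barrier at ωB97M-V/def2-TZVP; taken as it is, the barrier at B3LYP-D3(BJ)/def2-SVP misses that at ωB97M-V/def2-TZVP by 11.6 kcal/mol; this step is one of the 92 steps counted.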